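`O=c1o[cH:8][cH:4][cH:3][c:2]1C(F)(F)F.FC(F)(F)[C:1]#[CH:7]`

The bonds to be made are C2-C1 and C8-C7, and the reaction that calls for them is `O=c1o[cH:8][cH:4][cH:3][c:2]1C(F)(F)F.FC(F)(F)[C:1]#[CH:7]>>O=C1O[C@@H:8]2[CH:4]=[CH:3][C@@:2]1(C(F)(F)F)[C:1](C(F)(F)F)=[CH:7]2`. The step drawn here, read from left to right, is a Diels-Alder reaction of a 2-pyrone with an alkyne.

What are the two molecules on the left? One is a six-membered ring of five carbons and one oxygen. The ring oxygen is bonded to C8 and to the carbonyl carbon, the carbonyl carbon is bonded to C2, and C2, C3, C4 and C8 form the carbon chain that completes the ring. The other molecule is an alkyne of three carbons, with C1 and C7 joined by the triple bond.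

What stands at the reacting atoms? C2 carries a trifluoromethyl group beside the carbonyl carbon, and C8 carries a hydrogen beside the ring oxygen. C1 carries another trifluoromethyl group, and C7 carries a hydrogen. The new bonds therefore join the two carbons bearing trifluoromethyl groups, and they join the oxygen-bearing C8 to the hydrogen-bearing end of the alkyne.

Which bonds are gone? No link between two atoms is gone on the right; the changes there are changes of order. C2-C3 drops to a single bond, and C4-C8 drops to a single bond. C3-C4 rises to a double bond, and the triple bond C1-C7 becomes a double bond.

What is the molecule on the right? It is a single bicyclic lactone with C2 and C8 as its bridgeheads. Three bridges link them: C3 and C4, C1 and C7, and the carbonyl carbon with the ring oxygen.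

Both levels are run on one set of geometries, from B3LYP-D3(BJ)/def2-SVP; reaction energies are differences between the separate, relaxed molecules of the two sides; electronic energies in the gas phase are used throughout. The reaction energy of this step is -36.5 kcal/mol at M06-2X/def2-TZVP, -40.9 kcal/mol at ωB97M-V/def2-TZVP: the reaction energy shifts by -4.4 kcal/mol. Among the 389 steps counted for this class, the median shift is -4.9 kcal/mol, with eight of ten between -5.9 kcal/mol and -4.3 kcal/mol; this step is among those counted and lies inside that span. With a further step of this class in hand, take 4.9 kcal/mol off its reaction energy at M06-2X/def2-TZVP to estimate the one at ωB97M-V/def2-TZVP; 1.0 kcal/mol is the margin, that span's farthest reach from its median; the margin tells how well the one level can stand in for the other in this class, not how accurate either is. For this step the rule yields -36.5 kcal/mol less 4.9 kcal/mol, that is -41.4 kcal/mol, where ωB97M-V/def2-TZVP gives -40.9 kcal/mol, 0.5 kcal/mol away, inside the margin.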